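I start with the drawing: `C/[CH:7]=[CH:4]/[CH:5]=[CH2:2].C/[N:8]=[CH:9]/C1OCCO1>>C[C@@H:7]1[CH:4]=[CH:5][CH2:2][C@H:9](C2OCCO2)[N:8]1C`. C2 is a methylene end. C7 carries a methyl group. In the partner, N8 carries a methyl group. C9 carries a five-membered ring with two oxygen atoms. Now the bonds. Two bonds must form: C2-C9 and C7-N8. C5-C4 rises to a double bond. C2-C5, C4-C7 and C9-N8 each drop to a single bond. As drawn, from left to right, this step is a hetero-Diels-Alder reaction of a diene with a heterodienophile. At the saddle point the reacting atoms form a ring of six atoms, and the shape is endo.

I fix the geometry now. The saddle point and the minima on both sides were optimised at B3LYP-D3(BJ)/def2-SVP. Every other level is a single point on those structures. Two questions stand open. How high is the barrier at the geometry's own level? How far does the number differ at each other level?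

I set my terms: what follows is electronic energy at B3LYP-D3(BJ)/def2-SVP in the gas phase, with each barrier counted from the separated molecules, wherever nothing else is named. The calculation finds a barrier that comes to 16.7 kcal/mol above the separated molecules, in electronic energy at B3LYP-D3(BJ)/def2-SVP in the gas phase. For the two ends of the step I note a reaction energy that comes to -33.6 kcal/mol between the separate, relaxed molecules of the two sides, in electronic energy at B3LYP-D3(BJ)/def2-SVP in the gas phase.

What does the dispersion term do here? At B3LYP-D3(BJ)/def2-SVP, in electronic energy, the D3(BJ) dispersion term lowers the barrier, counted from the separated molecules, by 13.6 kcal/mol. I take the level without that term next. It has a barrier that comes to 30.3 kcal/mol above the separated molecules, in electronic energy at B3LYP/def2-SVP//B3LYP-D3(BJ)/def2-SVP in the gas phase. For the reaction it has a reaction energy that comes to -22.4 kcal/mol between the separate, relaxed molecules of the two sides, in electronic energy at B3LYP/def2-SVP//B3LYP-D3(BJ)/def2-SVP in the gas phase.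

Now I change the basis set alone and keep the dispersion term. I get a barrier that comes to 17.1 kcal/mol above the separated molecules, in electronic energy at B3LYP-D3(BJ)/6-31G(d)//B3LYP-D3(BJ)/def2-SVP in the gas phase. Beside it stands a reaction energy that comes to -31.7 kcal/mol between the separate, relaxed molecules of the two sides, in electronic energy at B3LYP-D3(BJ)/6-31G(d)//B3LYP-D3(BJ)/def2-SVP in the gas phase. With B3LYP-D3(BJ)/def2-SVP as the reference, B3LYP-D3(BJ)/6-31G(d)//B3LYP-D3(BJ)/def2-SVP moves the barrier, counted from the separated molecules, by no more than 0.4 kcal/mol, in electronic energy in the gas phase: the two values count as about the same.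

I turn to the other functional in the set and take its three basis sets in turn. The opening entry is a barrier that comes to 20.1 kcal/mol above the separated molecules, in electronic energy at ωB97X-D/def2-SVP//B3LYP-D3(BJ)/def2-SVP in the gas phase. With it goes a reaction energy that comes to -41.4 kcal/mol between the separate, relaxed molecules of the two sides, in electronic energy at ωB97X-D/def2-SVP//B3LYP-D3(BJ)/def2-SVP in the gas phase. With B3LYP-D3(BJ)/def2-SVP as the reference, ωB97X-D/def2-SVP//B3LYP-D3(BJ)/def2-SVP gives a barrier, counted from the separated molecules, that is 3.4 kcal/mol higher, in electronic energy in the gas phase.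

On to the second basis set. Next comes a barrier that comes to 23.4 kcal/mol above the separated molecules, in electronic energy at ωB97X-D/6-311+G(d,p)//B3LYP-D3(BJ)/def2-SVP in the gas phase. I pair it with a reaction energy that comes to -34.4 kcal/mol between the separate, relaxed molecules of the two sides, in electronic energy at ωB97X-D/6-311+G(d,p)//B3LYP-D3(BJ)/def2-SVP in the gas phase. With B3LYP-D3(BJ)/def2-SVP as the reference, ωB97X-D/6-311+G(d,p)//B3LYP-D3(BJ)/def2-SVP gives a barrier, counted from the separated molecules, that is 6.7 kcal/mol higher, in electronic energy in the gas phase.

One level remains. It yields a barrier that comes to 25.4 kcal/mol above the separated molecules, in electronic energy at ωB97X-D/def2-TZVP//B3LYP-D3(BJ)/def2-SVP in the gas phase. The reaction stands at a reaction energy that comes to -32.2 kcal/mol between the separate, relaxed molecules of the two sides, in electronic energy at ωB97X-D/def2-TZVP//B3LYP-D3(BJ)/def2-SVP in the gas phase. With B3LYP-D3(BJ)/def2-SVP as the reference, ωB97X-D/def2-TZVP//B3LYP-D3(BJ)/def2-SVP gives a barrier, counted from the separated molecules, that is 8.7 kcal/mol higher, in electronic energy in the gas phase.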